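Two bonds have to be made in `C=CC[N+:7](=[CH2:8])[O-:1].C1C[CH:2]=[CH:9]O1>>C=CC[N:7]1[CH2:8][C@H:9]2OCC[C@H:2]2[O:1]1`: C8-C9 and O1-C2. C8-N7 drops to a single bond and C9-C2 drops to a single bond, and neither is cut. N7-O1 is drawn single on both sides. The nitrone `C=CC[N+:7](=[CH2:8])[O-:1]` carries a positive formal charge on N7 and a negative one on O1. N7 also bears an allyl chain, and C8 is the methylene end of the double bond to N7. The alkene `[CH:2]1=[CH:9]OCC1` is a five-membered ring: C9 is bonded to the ring oxygen, and C2 is bonded to a ring methylene group. The terminal double bond of the allyl chain is drawn alike on both sides, and none of the bonds named here touches it. The two ends of the nitrone, C8 and O1, each meet one end of the alkene: C8 is joined to C9, and O1 is joined to C2. In the product `C=CC[N:7]1[CH2:8][C@H:9]2OCC[C@H:2]2[O:1]1`, O1 has C2 as its second neighbour, and N7 has three neighbours: the allyl chain, C8 and O1. N7, C8, C9, C2 and O1 make up a new ring of five atoms there, and this ring shares C9-C2 with the oxygen ring. Both formal charges are gone, and C9 and C2 are stereocentres as drawn.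

As drawn, from left to right, this step is a 1,3-dipolar cycloaddition of a nitrone to an alkene. The path is the exo one: the ring that holds C9 and C2 points away from N7, the dipole's middle atom.

The distances to read along the path are C8-C9 and O1-C2. Energies are given in electronic energy at B3LYP-D3(BJ)/def2-SVP in the gas phase and a barrier is counted from the complex of the two partners, unless something else is named, and the bond orders are of Wiberg's kind, in the IAO basis. Along C8-C9 and O1-C2, once 23% of the stretch of the path in which the bonds change lies behind, the electronic energy at B3LYP-D3(BJ)/def2-SVP in the gas phase has come to 11.9 kcal/mol above the complex of the two partners; C8-C9 measures 2.45 Å (bond order 0.14), O1-C2 measures 2.36 Å (0.12). Where does the transition state lie? 46% of the stretch of the path in which the bonds change lies before the transition state. How high does it stand? The calculation puts the climb at a barrier of 16.7 kcal/mol above the complex of the two partners, in electronic energy at B3LYP-D3(BJ)/def2-SVP in the gas phase, and beside it stands a barrier of 19.5 kcal/mol above the complex of the two partners, in electronic energy at ωB97M-V/def2-TZVP//B3LYP-D3(BJ)/def2-SVP in the gas phase. How far have the bonds come at that point? Judged by how far the bond changes have come at the transition state, 38% on average (under 40% early, over 60% late), the transition state is early; the per cent of the stretch says where it lies on the way, which is another measure. Along the path the bonds change in one stage. Then, at C8-C9 and O1-C2, once 100% of the stretch of the path in which the bonds change lies behind, the electronic energy at B3LYP-D3(BJ)/def2-SVP in the gas phase has come to 19.2 kcal/mol below the complex of the two partners; C8-C9 measures 1.60 Å (bond order 0.93), O1-C2 measures 1.57 Å (0.87). The point at 100% of that stretch is not the path's end: its energy stands 5.9 kcal/mol above the minimum at the product end of the path. The calculation finds a reaction energy of -25.1 kcal/mol between the minima at the two ends of the path, in electronic energy at B3LYP-D3(BJ)/def2-SVP in the gas phase.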